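Question: for the loss of dihydrogen from one ring carbon of `C1COCOC1`, what would be forecast from the structures alone, what does the calculation give, and how far apart do the two lie?

The forecaster could see the drawn structures, the list of bonds that change, and the method and medium that would be used. It could see no energy, no distance and no bond order from the calculation. The labelled reaction is `C1C[CH2:9][O:6]CO1>>C1C[C-:9]=[O+:6]CO1.[H][H]`. The reactant is a saturated six-membered ring with two oxygen atoms in it. C9 is a ring carbon that carries H9a and H9b and is bonded directly to the ring oxygen O6. In the step C9-H9a breaks, C9-H9b breaks and H9a-H9b forms, so both hydrogens leave the same carbon and the reacting atoms C9, H9a and H9b make up a ring of three atoms at the transition state. The products are `[H][H]` and `[C-:9]1=[O+:6]COCC1`, in which C9 is drawn with a negative formal charge, O6 with a positive one, and a double bond between them.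

On the barrier, the forecaster reasoned that a carbon left with only two bonds would be costly to make. It expected a lone pair on the neighbouring oxygen O6 to ease that cost. The forecaster argued that two bonds from carbon to hydrogen would still have to be given up while only one bond between the hydrogens would be won, so it expected a high barrier all the same. The forecaster assumed that the remainder of the ring would stay a spectator.

On the geometry, the forecaster pictured an unsymmetrical departure. It expected H9a to stay close to C9 while H9b would swing across toward H9a. From this the forecaster inferred that C9-H9b should be stretched considerably and that H9a-H9b should already be close to the length of the free molecule.

On the look of the transition state, the forecaster reasoned that a step costing so much energy should have a transition state resembling the products, so it guessed a late one.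

Now the calculation. As to the course of the path, the path runs in one stage. The saddle point carries a single imaginary frequency of 770i cm-1. For the three reacting distances the calculation gives 0.91 Å for H9a-H9b and 1.35 Å for C9-H9a and 1.95 Å for C9-H9b at the transition state. For reference, the starting ring has C9-H9a measuring 1.10 Å at the reactant end of the path and C9-H9b measuring 1.11 Å, and the released molecule has H9a-H9b measuring 0.76 Å at the product end of the path.

How far have the bonds changed at that point? A convention is needed for this: by bond order is meant the Wiberg bond order in the IAO basis, by charge the IAO charge, at B3LYP-D3(BJ)/def2-SVP. The calculation finds that H9a-H9b has made 51% of its change in bond order at the transition state, and that C9-H9a has made 52% of its change in bond order. For the remaining bond, C9-H9b has made 61% of its change in bond order. Over the set, on average the three forming and breaking bonds stand at 55% of their change in bond order. The bond from carbon to oxygen shows an O6-C9 bond order of 1.30. The charges tell the two hydrogens apart, the calculation giving a charge of 0.11 e on H9a and a charge of -0.09 e on H9b.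

The height of the saddle point is the remaining question, and it too needs a convention: unless something else is named, an energy here is an electronic energy at ωB97M-V/def2-TZVP on geometries from B3LYP-D3(BJ)/def2-SVP in the gas phase, and a barrier is counted from the minimum at the reactant end of the path. The calculation gives a barrier of 93.0 kcal/mol in electronic energy above the minimum at the reactant end of the path at ωB97M-V/def2-TZVP//B3LYP-D3(BJ)/def2-SVP in the gas phase. For the whole step it gives a reaction energy of 80.3 kcal/mol in electronic energy between the minima at the two ends of the path at ωB97M-V/def2-TZVP//B3LYP-D3(BJ)/def2-SVP in the gas phase.

The verdicts can now be taken guess by guess. On the new bond between the hydrogens, the blind forecast of 0.98 Å for H9a-H9b at the transition state came out 0.07 Å too long, which counts as a hit. On the distance from carbon to the departing hydrogen, the forecast of 1.50 Å for C9-H9b came out 0.45 Å too short. On the position of the saddle point along the path, the blind forecast that the transition state would be late does not hold: the transition state is central. On the energy, the blind forecast of 84.0 kcal/mol for the barrier in electronic energy above the minimum at the reactant end of the path at ωB97M-V/def2-TZVP//B3LYP-D3(BJ)/def2-SVP in the gas phase came out 9.0 kcal/mol too low.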